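Take the step as drawn: `CC(C)(C)[C:2]([C-:9](C#N)[N+:4](C)=[CH2:1])=[O:5]>>CC(C)(C)[C:2]1=[C:9](C#N)[N:4](C)[CH2:1][O:5]1`. On the left, C1 is a methylene end, doubly bonded to N4, which carries a methyl group and a formal positive charge. C9, joined to N4, carries the formal negative charge and bears the cyano group. C2, joined to C9, bears a tert-butyl group and is doubly bonded to O5.

On the right, the formal charges are gone and the product holds a five-membered ring. C1-O5 is the new bond. C9-C2 rises to a double bond, while N4-C1 and C2-O5 each drop to a single bond.

As drawn, from left to right, this step is a ring closure of an acyl azomethine ylide to a 4-oxazoline.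

How high is the barrier of this step? One saddle point stands behind it, yet which number does that word name?

Any number needs its terms stated. Here, what follows is electronic energy at ωB97M-V/def2-TZVP on geometries from B3LYP-D3(BJ)/def2-SVP in the gas phase wherever nothing else is named, with each barrier counted from the reactant at its lowest located minimum. On these terms, the step has a barrier of 6.4 kcal/mol in electronic energy above the reactant at its lowest located minimum at ωB97M-V/def2-TZVP//B3LYP-D3(BJ)/def2-SVP in the gas phase.

What do the other kinds of energy make of the same saddle point? Zero-point energy comes in next, with a barrier of 6.2 kcal/mol in electronic energy with zero-point energy above the reactant at its lowest located minimum at ωB97M-V/def2-TZVP//B3LYP-D3(BJ)/def2-SVP in the gas phase. Going from electronic energy to electronic energy with zero-point energy at B3LYP-D3(BJ)/def2-SVP in the gas phase moves the barrier, counted from the reactant at its lowest located minimum, by 0.3 kcal/mol, which counts as about the same.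

Enthalpy is the next kind, and the step shows a barrier of 5.8 kcal/mol in enthalpy above the reactant at its lowest located minimum at ωB97M-V/def2-TZVP//B3LYP-D3(BJ)/def2-SVP in the gas phase. Going from electronic energy to enthalpy at B3LYP-D3(BJ)/def2-SVP in the gas phase moves the barrier, counted from the reactant at its lowest located minimum, by 0.7 kcal/mol, which counts as about the same.

And the free energy? The harmonic treatment yields a barrier of 6.6 kcal/mol in free energy (harmonic, 1 atm) above the reactant at its lowest located minimum at ωB97M-V/def2-TZVP//B3LYP-D3(BJ)/def2-SVP in the gas phase. Going from electronic energy to free energy (harmonic, 1 atm) at B3LYP-D3(BJ)/def2-SVP in the gas phase moves the barrier, counted from the reactant at its lowest located minimum, by 0.1 kcal/mol, which counts as about the same. With the low modes after Grimme, the step has a barrier of 6.4 kcal/mol in free energy (low modes after Grimme, 1 atm) above the reactant at its lowest located minimum at ωB97M-V/def2-TZVP//B3LYP-D3(BJ)/def2-SVP in the gas phase.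

What remains is the standard state. For dissolved species, the standard state of a free energy is the fixed reference concentration at which each species is counted. On that footing the harmonic barrier is a barrier of 6.6 kcal/mol in free energy (harmonic, 1 M) above the reactant at its lowest located minimum at ωB97M-V/def2-TZVP//B3LYP-D3(BJ)/def2-SVP in the gas phase. The low modes after Grimme give a barrier of 6.4 kcal/mol in free energy (low modes after Grimme, 1 M) above the reactant at its lowest located minimum at ωB97M-V/def2-TZVP//B3LYP-D3(BJ)/def2-SVP in the gas phase.

What happens when the geometries stay and the level of theory changes? Side by side, the barrier in electronic energy above the reactant at its lowest located minimum in the gas phase, always with the saddle point and the minima on both sides as optimised at B3LYP-D3(BJ)/def2-SVP, comes to 8.3 kcal/mol at B3LYP-D3(BJ)/def2-SVP, 7.2 kcal/mol at B3LYP-D3(BJ)/6-31G(d), 8.0 kcal/mol at B3LYP-D3(BJ)/def2-TZVP, 7.3 kcal/mol at PBE0-D3(BJ)/def2-SVP and 6.4 kcal/mol at ωB97M-V/def2-TZVP. Set against the level of the geometries, going from B3LYP-D3(BJ)/def2-SVP to B3LYP-D3(BJ)/6-31G(d)//B3LYP-D3(BJ)/def2-SVP, in electronic energy in the gas phase, lowers the barrier, counted from the reactant at its lowest located minimum, by 1.2 kcal/mol. Going from B3LYP-D3(BJ)/def2-SVP to B3LYP-D3(BJ)/def2-TZVP//B3LYP-D3(BJ)/def2-SVP, in electronic energy in the gas phase, moves the barrier, counted from the reactant at its lowest located minimum, by 0.4 kcal/mol, which counts as about the same.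

Where does the step lead? The step shows a reaction energy in electronic energy between the minima at the two ends of the path at B3LYP-D3(BJ)/def2-SVP in the gas phase that comes to -3.7 kcal/mol. The step has a reaction energy in electronic energy between the minima at the two ends of the path at ωB97M-V/def2-TZVP//B3LYP-D3(BJ)/def2-SVP in the gas phase that comes to -10.4 kcal/mol.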